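`COc1ccccc1[S@:7](=O)[O:8][CH2:4][C:1](C)=[CH2:6]`

The bonds at stake, C6-S7 and C4-O8, stand in the labelled reaction `COc1ccccc1[S@:7](=O)[O:8][CH2:4][C:1](C)=[CH2:6]>>COc1ccccc1[S:7](=O)([CH2:6][C:1](C)=[CH2:4])=[O:8]`. The step drawn here, read from left to right, is a [2,3] rearrangement of an allyl sulfinate to an allyl sulfone.

What is the molecule on the left? It is an allyl sulfinate with S7 at its centre. S7 carries one oxygen drawn double, a benzene ring, and O8 by a single bond. The benzene ring has a methoxy group on the carbon next to the one bound to S7. O8 is bound to the methylene carbon C4, and C4 is bound to C1. C1 also holds a methyl group and is doubly bonded to the methylene end C6. S7 is drawn with a defined configuration.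

What is the molecule on the right? It is an allyl sulfone. Here S7 holds two oxygens, both drawn double, O8 being one of them, and its remaining partners are the benzene ring and C6. C6 is now a methylene carbon singly bound to C1, and C4 is the methylene end of the double bond. S7 is drawn with no configuration mark.

Which bonds differ between the two sides? C6-S7 is the new bond, and C4-O8 is lost. As drawn, C1-C4 rises to a double bond, C6-C1 drops to a single bond, and O8-S7 rises to a double bond.

Where do the two reacting ends lie? In the reactant, S7, O8, C4, C1 and C6 form an open chain of five atoms, and the new bond joins its two ends.

One set of geometries, optimised at B3LYP-D3(BJ)/def2-SVP, serves both levels; electronic energies in the gas phase are used throughout; reaction energies are differences between the reactant and the product, each at its lowest located minimum.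

For this step the calculation gives a reaction energy of 3.4 kcal/mol at B3LYP-D3(BJ)/def2-SVP and of -10.5 kcal/mol at B3LYP-D3(BJ)/def2-TZVP; the shift is -13.9 kcal/mol; so the reaction energy changes sign with the level.

Over 98 counted steps of this class, shifts run from -15.4 kcal/mol to -12.7 kcal/mol in eight cases of ten, with a median of -14.5 kcal/mol; not among those counted, this step lies inside that span.

For a further step of this class, the class's rule gives that step's reaction energy at B3LYP-D3(BJ)/def2-TZVP as the one at B3LYP-D3(BJ)/def2-SVP less 14.5 kcal/mol, with a margin of 1.8 kcal/mol (how far that span reaches from its median); the margin tells how well the one level can stand in for the other in this class, not how accurate either is.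

For this step the rule yields 3.4 kcal/mol less 14.5 kcal/mol, that is -11.1 kcal/mol; the calculation at B3LYP-D3(BJ)/def2-TZVP has -10.5 kcal/mol, 0.6 kcal/mol away, inside the margin; the rule aside, 13.9 kcal/mol separates the value at B3LYP-D3(BJ)/def2-SVP from the value at B3LYP-D3(BJ)/def2-TZVP.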